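I begin with what the forecaster could see. It had the drawn structures, the list of bonds that change, the level and the medium. It had no number from any calculation.

So I look at the same drawing: `N[C:9](=O)[CH2:3][CH:5]1C[C:7]1=O>>N[C:9](=O)[C:7](=O)C[CH:5]=[CH2:3]`. The reactant `N[C:9](=O)[CH2:3][CH:5]1C[C:7]1=O` has a three-membered ring that holds a ketone carbon, C7. Ring carbon C5 bears a methylene, C3. That methylene bears the amide carbon, C9. The product `[CH2:3]=[CH:5]C[C:7](=O)[C:9](N)=O` is an open chain. I go through the bonds one at a time. C9-C3 breaks. C7-C5 breaks, and the small ring is gone. C9-C7 forms, so the amide carbon sits next to the ketone carbon in the product. C5-C3 rises to a double bond at the chain's terminus. I count the reacting atoms: C9, C3, C5, C7. Four atoms, one ring of four at the saddle point.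

Now the forecaster's reasoning. The forecaster pictured the amide group shifting from one carbon to another within that array of four atoms. It reasoned that such a shift would be costly, because the migrating carbon would overlap poorly with its old and its new partner alike. The forecaster argued that opening the small ring should give some of that cost back. It thought that the ketone carbon would become ready to accept the incoming amide carbon as its ring bond weakened. The forecaster concluded that the barrier should be lessened by these two aids. On geometry, the forecaster expected the breaking bond to the amide carbon to be stretched, and it expected the forming bond to be somewhat longer than that one. For the overall look of the transition state, the guess was central.

I turn to the geometry. The saddle point shows C9-C3 at 2.09 Å and C7-C5 at 1.61 Å and C9-C7 at 2.07 Å at the transition state. Lengths alone do not tell me how much bonding is left, and I need a convention for that: charges are IAO charges and bond orders are Wiberg bond orders in the IAO basis, at B3LYP-D3(BJ)/def2-SVP on the data set's geometries. For the two breaking bonds, the bond order of C7-C5 at the transition state, 0.66, is larger than that of C9-C3, 0.40. The new contact appears as C9-C7 with a bond order of 0.32 at the transition state. The bond that becomes the alkene appears as C5-C3 with a bond order of 1.16. On shares of change: C9-C3 has made 59% of its change in bond order, and C7-C5 has made 34% of its change in bond order. For the forming bond, C9-C7 has made 36% of its change in bond order. Over the set, the three forming and breaking bonds have made 43% of their change in bond order on average.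

Next, how high? A convention comes before any energy: energies are given in electronic energy at B3LYP-D3/TZVP in the gas phase, unless something else is named, and a barrier is counted from the reactant as the data set optimised it on its own. The RGD1 data set reports no path followed from this saddle point at a DFT level; it assigned the saddle point to this reaction with a trained classifier; the energies, at B3LYP-D3/TZVP, are the set's own, and the bond orders and charges are ours, at B3LYP-D3(BJ)/def2-SVP on the set's geometries. The data set lists this step in the opposite direction: the side told here as the reactant is the one that it lists as the product, and the barrier told here is counted from the data set's own energies of the saddle point and of that side. The calculation gives a barrier of 62.6 kcal/mol in electronic energy at B3LYP-D3/TZVP in the gas phase (above the reactant as the data set optimised it on its own). Between the two sides it gives a reaction energy in electronic energy at B3LYP-D3/TZVP in the gas phase (between the molecules of the two sides, each as the data set optimised it on its own) that comes to -22.3 kcal/mol. For the way back it gives an 84.9 kcal/mol reverse barrier in electronic energy at B3LYP-D3/TZVP in the gas phase (above the product as the data set optimised it on its own).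

Now I take the items one by one. On the breaking bond to the amide carbon: the blind forecast of 2.05 Å for C9-C3 at the transition state came out 0.04 Å too short, which counts as a hit. On the forming bond: the forecast of 2.20 Å for C9-C7 came out 0.13 Å too long, which counts as a hit. On the look of the saddle point: the blind forecast that the transition state would be central holds: this is a central transition state. On the height: the blind forecast of 40.0 kcal/mol for the barrier in electronic energy at B3LYP-D3/TZVP in the gas phase (above the reactant as the data set optimised it on its own) came out 22.6 kcal/mol too low.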